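A: In `Fc1ccccc1/[CH:1]=[CH:3]\[CH2:6][N:4]=[N+:7]=[N-:2]>>Fc1ccccc1[C@@H:1]([N:2]=[N+:7]=[N-:4])[CH:3]=[CH2:6]`, N2-C1 forms. In the same step, N4-C6 breaks.

B: What happens to the carbon chain and to the azide?

A: C3-C1 drops to a single bond and C6-C3 rises to a double bond. In the reactant, C6 carries the azide through N4, and N2 stands at the free end of the chain of three nitrogens. In the product, N2 is bonded to C1, the carbon that bears the fluorinated benzene ring, and N4 stands at the free end. The step drawn here, read from left to right, is a [3,3]-sigmatropic shift of an allylic azide (Winstein rearrangement).

B: Then the questions are plain. How high is the saddle point between these two structures? From which point is that height counted? How far does the number move with the level of theory? And where does the step end?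

A: One convention serves for all of these: unless the sentence names something else, read every energy as electronic energy at ωB97M-V/def2-TZVP on geometries from B3LYP-D3(BJ)/def2-SVP in the gas phase and every barrier as measured from the reactant at its lowest located minimum. On that count the calculation gives a 30.0 kcal/mol barrier above the reactant at its lowest located minimum, in electronic energy at ωB97M-V/def2-TZVP//B3LYP-D3(BJ)/def2-SVP in the gas phase.

B: The path also has a minimum at its reactant end. How high is the saddle point above that one?

A: From that minimum, the climb comes out as a 30.2 kcal/mol barrier above the minimum at the reactant end of the path, in electronic energy at ωB97M-V/def2-TZVP//B3LYP-D3(BJ)/def2-SVP in the gas phase.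

B: Now keep the geometries and change the level of theory. What becomes of the barrier?

A: The barrier in electronic energy above the reactant at its lowest located minimum in the gas phase, always with the saddle point and the minima on both sides as optimised at B3LYP-D3(BJ)/def2-SVP, comes to 27.9 kcal/mol at B3LYP-D3(BJ)/def2-SVP, 30.3 kcal/mol at M06-2X/6-31G(d), 31.1 kcal/mol at M06-2X/def2-TZVP, 29.4 kcal/mol at PBE0-D3(BJ)/def2-TZVP and 30.0 kcal/mol at ωB97M-V/def2-TZVP.

B: How does each of the other levels stand against the level of the geometries?

A: Taking them in turn, going from B3LYP-D3(BJ)/def2-SVP to M06-2X/6-31G(d)//B3LYP-D3(BJ)/def2-SVP, in electronic energy in the gas phase, raises the barrier, counted from the reactant at its lowest located minimum, by 2.4 kcal/mol. Next, going from B3LYP-D3(BJ)/def2-SVP to M06-2X/def2-TZVP//B3LYP-D3(BJ)/def2-SVP, in electronic energy in the gas phase, raises the barrier, counted from the reactant at its lowest located minimum, by 3.2 kcal/mol. Finally, going from B3LYP-D3(BJ)/def2-SVP to PBE0-D3(BJ)/def2-TZVP//B3LYP-D3(BJ)/def2-SVP, in electronic energy in the gas phase, raises the barrier, counted from the reactant at its lowest located minimum, by 1.5 kcal/mol.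

B: And where does the step lead?

A: The step has a reaction energy of 1.9 kcal/mol between the minima at the two ends of the path, in electronic energy at ωB97M-V/def2-TZVP//B3LYP-D3(BJ)/def2-SVP in the gas phase. The same path has a reaction energy of 3.1 kcal/mol between the minima at the two ends of the path, in electronic energy at B3LYP-D3(BJ)/def2-SVP in the gas phase.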